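`CC(C)/[CH:2]=[S+:3]/[O-:8].C[CH:6]=[CH2:1]`

The ring in which the bonds change has five atoms: C2, S3, O8, C1 and C6. That count deserves a check against the structures, so here is the reaction as drawn: `CC(C)/[CH:2]=[S+:3]/[O-:8].C[CH:6]=[CH2:1]>>CC(C)[C@@H:2]1[S:3][O:8][CH2:1][C@@H:6]1C`.

As drawn, from left to right, this step is a 1,3-dipolar cycloaddition of a sulfine (a thiocarbonyl oxide) to an alkene.

On the left, C2 carries a hydrogen and the isopropyl group and is double-bonded to S3, which also holds O8. S3 bears the formal plus charge and O8 the formal minus. In the second molecule, C6 carries the methyl group and is double-bonded to C1, a methylene end. On the right of the arrow, walk around the ring: C2 to S3, S3 to O8, O8 to C1, C1 to C6, C6 back to C2. That walk meets five atoms, and the count stands.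

The drawing demands two new bonds: C2-C6 forms, and O8-C1 forms. It breaks none. C2-S3 drops to a single bond, and C6-C1 drops to a single bond. The transition state is endo, with the methyl group on C6 as the reference group.

Two drawn ends are all that structures can give. What lies between them has to come from the calculation, and a sceptic will want its terms stated. For its energies, barriers are counted from the complex of the two partners; unless something else is named they are given in electronic energy, in the gas phase, at B3LYP-D3(BJ)/def2-SVP. The bond orders are of Wiberg's kind, in the IAO basis.

Where does the transition state lie? The transition state lies at 48% of the stretch of the path in which the bonds change. Take the atom pairs C2 and C6, and O8 and C1, at that place: 48% into the stretch of the path in which the bonds change, the electronic energy at B3LYP-D3(BJ)/def2-SVP in the gas phase stands at 17.5 kcal/mol above the complex of the two partners; C2-C6 is 2.21 Å long (bond order 0.39), O8-C1 is 2.14 Å long (0.34).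

How high is the barrier? The calculation gives a barrier in electronic energy above the complex of the two partners at B3LYP-D3(BJ)/def2-SVP in the gas phase that comes to 17.5 kcal/mol. Beside it stands a barrier in electronic energy above the complex of the two partners at ωB97M-V/def2-TZVP//B3LYP-D3(BJ)/def2-SVP in the gas phase that comes to 25.4 kcal/mol.

How far have the bond changes come at the transition state? Judged by how far the bond changes have come, the transition state is early. The path has a single stage.

What has become of C2-C6 and O8-C1 beyond the transition state? 98% into the stretch of the path in which the bonds change, the electronic energy at B3LYP-D3(BJ)/def2-SVP in the gas phase stands at 22.2 kcal/mol below the complex of the two partners; C2-C6 is 1.68 Å long (bond order 0.94), O8-C1 is 1.58 Å long (0.90).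

At 98% of that stretch the path is not yet at its end: the energy there lies 10.5 kcal/mol above the minimum at the product end of the path. The step as drawn has a reaction energy in electronic energy between the minima at the two ends of the path at B3LYP-D3(BJ)/def2-SVP in the gas phase that comes to -32.7 kcal/mol. A basis as small as def2-SVP describes oxidised sulfur poorly. This step's reaction energy is better taken from ωB97M-V/def2-TZVP, which on the same geometries gives -27.2 kcal/mol.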